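`C/[CH:8]=[CH:6]\[CH:2]=[CH2:1].CCC[CH:5]=[O:7]`

The diene `C/[CH:8]=[CH:6]\[CH:2]=[CH2:1]` carries a methyl group on C8 and only hydrogens on C1. Its partner is an aldehyde, and the group on the aldehyde carbon C5 is what varies: a propyl group in `CCC[CH:5]=[O:7]`, an acetoxymethyl group in `CC(=O)OC[CH:5]=[O:7]`. The change sits on an atom that gains a bond. In the acetoxymethyl group, an ester oxygen stands on the carbon next to C5.

The propyl member is drawn as `C/[CH:8]=[CH:6]\[CH:2]=[CH2:1].CCC[CH:5]=[O:7]>>CCC[C@@H:5]1[CH2:1][CH:2]=[CH:6][C@H:8](C)[O:7]1`. C1-C5 and C8-O7 form, so a ring of six atoms closes. C5-O7 drops to a single bond. C1-C2 and C6-C8 each drop to a single bond as well, and C2-C6 rises to a double bond.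

What should the swap of groups do to the barrier? The forecaster reasoned that the methyl-bearing diene would donate into the empty orbital of the aldehyde. It expected the propyl group to be a weak donor that leaves C5 less electrophilic. The ester oxygen should withdraw density and lower the accepting orbital. That should make C5 a better partner for the forming C1-C5 bond. The ester group should also offer extra surface for dispersion contacts with the diene. The forecaster concluded that the acetoxymethyl member would have the lower barrier, and it also guessed the gap.

The setting, unless another is named: electronic energy, ωB97M-V/def2-TZVP//B3LYP-D3(BJ)/def2-SVP, the gas phase, with a barrier measured from the separated molecules. The blind forecast that the acetoxymethyl member would have the lower barrier holds: the barrier in electronic energy above the separated molecules at ωB97M-V/def2-TZVP//B3LYP-D3(BJ)/def2-SVP in the gas phase for the propyl member, 31.2 kcal/mol, is higher than that for the acetoxymethyl member, 28.6 kcal/mol. Concerning the size of the difference, the blind forecast of 2.0 kcal/mol for the gap by which the acetoxymethyl member would lie below the other, both barriers taken in electronic energy above the separated molecules at ωB97M-V/def2-TZVP//B3LYP-D3(BJ)/def2-SVP in the gas phase, came out 0.6 kcal/mol too small, which counts as a hit. Member against member, the barrier in electronic energy above the separated molecules at ωB97M-V/def2-TZVP//B3LYP-D3(BJ)/def2-SVP in the gas phase of the propyl member lies 2.6 kcal/mol above that of the acetoxymethyl member.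

What do the two saddle points look like? In the propyl member the reacting atoms form a ring of six atoms, on the exo path, and the acetoxymethyl member has a ring of six atoms on its exo path too.

How far have the new bonds come there? The varied group stands on C5. The bonds to ask about are C1-C5, then C8-O7. Bond orders are Wiberg bond orders in the IAO basis, at B3LYP-D3(BJ)/def2-SVP. The two members are about the same in the mean share of their change in bond order that the two forming bonds have made, the share of its change in bond order that C1-C5 has made, the share of its change in bond order that C8-O7 has made and the synchronicity, all at the transition state. As for the place of the saddle point along the path, the transition state is early in both members.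

Where does the step end? For the two ring products, the reaction energy in electronic energy between the separate, relaxed molecules of the two sides at ωB97M-V/def2-TZVP//B3LYP-D3(BJ)/def2-SVP in the gas phase for the acetoxymethyl member, -31.0 kcal/mol, is lower than that for the propyl member, -29.3 kcal/mol.

A final look goes to the barriers from the geometry step, where the barrier in electronic energy above the separated molecules at B3LYP-D3(BJ)/def2-SVP in the gas phase for the propyl member, 25.2 kcal/mol, is higher than that for the acetoxymethyl member, 22.0 kcal/mol.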